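`C1CC[C:1]([C:9](C2OCCO2)=[O:2])=[C:7]([CH3:8])C1>>C1CC/[C:1](=[C:9](\C2OCCO2)[OH:2])[C:7](=[CH2:8])C1`

`C1CC[C:1]([CH:9]=[O:2])=[C:7]([CH3:8])C1>>C1CC/[C:1](=[CH:9]/[OH:2])[C:7](=[CH2:8])C1`

Read from left to right, both reactions drawn here are of one class: each is a [1,5] sigmatropic shift of hydrogen from a methyl group, cis to the carbonyl group, to the oxygen of an enone or enal, giving a dienol.

The 1,3-dioxolan-2-yl member and the hydrogen member share one framework: a six-membered carbocycle whose ring atoms C1 and C7 are joined by a double bond in the reactant. C7 carries the methyl carbon C8, which bears the migrating hydrogen H8. C1 carries the carbonyl carbon C9, double-bonded to O2. In both reactions the H8-O2 bond forms and the H8-C8 bond breaks in the same step. The drawn double bonds shift along the chain of atoms: C8-C7 rises to a double bond, C7-C1 drops to a single bond, C1-C9 rises to a double bond, and C9-O2 drops to a single bond. The one group that is changed sits on C9, an atom directly bonded to O2 and C1. The hydrogen member has a hydrogen atom there, which makes its reactant an aldehyde. The 1,3-dioxolan-2-yl member has a five-membered ring with two oxygen atoms there, attached through the ring carbon between those oxygens, which makes its reactant a ketone. Each product has an exocyclic methylene group at C7, formed from C8, and a hydroxyl group, O2-H8, on C9, with the changed group still in place on C9.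

Electronic energy and the gas phase apply to every barrier here; a gap is called only where it is larger than 1.0 kcal/mol; both members' barriers are counted from the reactant at its lowest located minimum; the energies at both levels rest on the geometries optimised at B3LYP-D3(BJ)/def2-SVP.

At B3LYP-D3(BJ)/def2-SVP, the 1,3-dioxolan-2-yl member has a barrier of 29.5 kcal/mol and the hydrogen member one of 30.2 kcal/mol; at 0.7 kcal/mol apart the two are too close to call.

For the 1,3-dioxolan-2-yl member the barrier at B3LYP-D3(BJ)/def2-TZVP is 30.5 kcal/mol, for the hydrogen member it is 31.8 kcal/mol: the two lie 1.3 kcal/mol apart, and the 1,3-dioxolan-2-yl member has the lower barrier.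

Set against B3LYP-D3(BJ)/def2-SVP, B3LYP-D3(BJ)/def2-TZVP moves the 1,3-dioxolan-2-yl member's barrier by +1.0 kcal/mol and the hydrogen member's by +1.6 kcal/mol; the gap, the hydrogen member's barrier less the 1,3-dioxolan-2-yl member's, goes from +0.7 kcal/mol to +1.3 kcal/mol: a move of 0.6 kcal/mol.

Among 199 counted pairs that 138 reactions of the class form, a single barrier moves by a median of 1.3 kcal/mol, the gap of a pair by a median of 0.2 kcal/mol, signs left aside; eight of ten gaps stay within 0.5 kcal/mol; where the gap is called at B3LYP-D3(BJ)/def2-SVP, in 77 pairs, the order holds at B3LYP-D3(BJ)/def2-TZVP in 59, turns in none and is too close to call in 18; this pair is one of those counted.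

As for a further pair of this class, the gap at B3LYP-D3(BJ)/def2-TZVP is estimated as the gap at B3LYP-D3(BJ)/def2-SVP, plus or minus 0.5 kcal/mol in eight cases of ten; a barrier by itself moves by 1.3 kcal/mol in the median, at least twice as far as a gap (0.2 kcal/mol); the 0.5 kcal/mol comes from the spread of the gaps' moves and says nothing of the error of either level.

Worked on this pair: a move of 0.6 kcal/mol, beyond the allowance of 0.5 kcal/mol; at B3LYP-D3(BJ)/def2-SVP the two are too close to call; at B3LYP-D3(BJ)/def2-TZVP the 1,3-dioxolan-2-yl member has the lower barrier.

How often such an estimate holds was counted on some computed cases of the class; for further cases it may hold less often.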